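Student: How high is the barrier for this fragmentation, and how far have the bonds come at its top?

Begin with what the forecaster could see, and what not. It had the drawn structures, the list of bonds that change, and the method to be used. It had no energy, no distance and no bond order from the calculation. The reactant is `CC(C=O)C(O)(O)O`, written with labels as `C[CH:9]([CH:7]=O)[C:5](O)(O)[OH:1]`. C5 carries three hydroxyl groups, and one of them holds O1. C9 stands between C5 and the aldehyde carbon C7, and it also bears a methyl group. The products are `C[CH:9]=[C:5](O)O` and `O=[CH:7][OH:1]`. To get there, C7-O1 forms, C9-C7 breaks and C5-O1 breaks. C5-C9 rises to a double bond. The reacting atoms C5, O1, C7 and C9 make a ring of four atoms at the transition state.

From this the forecaster reasoned toward a barrier. It reasoned that a hydroxyl oxygen moving across a four-membered arrangement while a carbon-carbon bond is cleaved should be costly. It thought that the orbitals would be poorly aligned, and that the hydroxyl group would have to come partly loose from C5 before C7 could take it up. The forecaster argued that the two remaining hydroxyl groups on C5 should steady the positive character growing there. It judged that the carbonyl group should make C7 a reasonable place for the oxygen to land, and that the methyl group would help the new double bond. With no proton relay to assist, the forecaster expected the cost to stay high all the same.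

For the geometry, the forecaster assumed that bond making and bond breaking would be roughly balanced. It therefore expected the forming bond to be partly made and the breaking carbon-carbon bond to be stretched to the same distance, and it expected a saddle point that would lean toward neither end of the path.

Now to the optimised structures, bond by bond. C7-O1 is the new bond, and the saddle point has a C7-O1 distance of 1.63 Å at the transition state, against a C7-O1 distance of 1.34 Å at the product end of the path. On that distance, the blind forecast of 1.95 Å for C7-O1 at the transition state came out 0.32 Å too long. Next comes the carbon-carbon bond. The optimised reactant has a C9-C7 distance of 1.52 Å at the reactant end of the path, and the computed saddle point shows a C9-C7 distance of 1.64 Å at the transition state. The forecast of 1.95 Å for C9-C7 came out 0.31 Å too long. The third bond, from C5 to the migrating oxygen, goes from a C5-O1 distance of 1.41 Å at the reactant end of the path to a C5-O1 distance of 2.10 Å at the transition state.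

How far has each bond come? A word on terms: by bond order is meant the Wiberg bond order in the IAO basis, by charge the IAO charge, at B3LYP-D3(BJ)/def2-SVP. In these terms, C7-O1 has made 56% of its change in bond order at the transition state, and C9-C7 has made 20% of its change in bond order. For the bond that releases the oxygen, C5-O1 has made 76% of its change in bond order. The calculation also finds that on average the three forming and breaking bonds stand at 51% of their change in bond order. As to where the saddle point stands on the path, the blind forecast that the transition state would be central holds: the saddle point is central.

That leaves your question about the height. The convention comes with it: what follows is electronic energy at ωB97M-V/def2-TZVP on geometries from B3LYP-D3(BJ)/def2-SVP in the gas phase wherever nothing else is named, with each barrier counted from the minimum at the reactant end of the path. The climb from the reactant comes out as a barrier in electronic energy above the minimum at the reactant end of the path at ωB97M-V/def2-TZVP//B3LYP-D3(BJ)/def2-SVP in the gas phase that comes to 50.2 kcal/mol. Set beside this number, the blind forecast of 40.0 kcal/mol for the barrier in electronic energy above the minimum at the reactant end of the path at ωB97M-V/def2-TZVP//B3LYP-D3(BJ)/def2-SVP in the gas phase came out 10.2 kcal/mol too low.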